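For the step `Fc1ccc([C:9](=[O:7])[SiH3:3])cc1>>Fc1ccc([C:9][O:7][SiH3:3])cc1`, which bonds change between the labelled atoms, and how far does the barrier depend on the kind of calculation behind it, for this step and for a next one of its class?

In the reactant `[O:7]=[C:9]([SiH3:3])c1ccc(F)cc1`, C9 is a carbonyl carbon with three neighbours: O7, joined to it by a double bond; Si3, a silicon atom that carries three hydrogens; and a benzene ring, which bears a fluorine para to C9. O7 has C9 as its one neighbour, and C9 is also the one neighbour of Si3 apart from its hydrogens. O7 and Si3 are not bonded to each other; they stand two bonds apart, with C9 between them.

The step drawn here, read from left to right, is a 1,2-shift of silicon from carbon to oxygen in an acylsilane.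

Both sides of the step hold the same atoms, so the two structures are isomers, and neither carries a formal charge. Three bonds take part. Si3-C9 breaks. Si3-O7 forms. C9-O7 drops to a single bond. Everything beyond these three atoms stays as drawn: the bond from C9 to the ring, the ring itself, the fluorine on it and the three hydrogens on Si3. Si3 has four bonds on both sides, three of them to hydrogen. The product `Fc1ccc([C:9][O:7][SiH3:3])cc1` has the Si3-O7 bond as its new link: O7 now bears C9 and Si3, and C9 bears O7 and the ring, a divalent carbon with two single bonds and no other neighbour.

The geometries come from B3LYP-D3(BJ)/def2-SVP; the barriers, electronic energies in the gas phase, count from the reactant at its lowest located minimum. At B3LYP-D3(BJ)/def2-SVP this step's barrier is 34.6 kcal/mol, at ωB97M-V/def2-TZVP 27.9 kcal/mol: a move by -6.7 kcal/mol. Over 77 steps of the class, computed alike, that change has a median of -7.0 kcal/mol; its middle eight tenths run from -7.7 kcal/mol to -6.7 kcal/mol: this step lies at the upper edge of that span. What to allow for on a next step of this class computed alike: 0.7 kcal/mol around the barrier at B3LYP-D3(BJ)/def2-SVP with the class's median added, as in eight of ten or more of these steps. For this step too the sum came within the allowance: 27.6 kcal/mol, 0.3 kcal/mol from its barrier at ωB97M-V/def2-TZVP; taken as it is, the barrier at B3LYP-D3(BJ)/def2-SVP misses that at ωB97M-V/def2-TZVP by 6.7 kcal/mol; this step is one of the 77 steps counted.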